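The forecaster worked the way a chemist works from a drawing: it had the structures, the bonds that change, the level, the medium and what was asked, and it had none of the calculation's numbers. The drawing is this: `CCc1ccc2nc(N3CCC([N@@H+:7](CC(C)C)[C@:5](Oc4ccccc4)(OC(C)(C)C)[O-:10])CC3)c(-c3nc(C)no3)cc2c1.c1cc[nH:8][c:9](=[O:2])c1>>CCc1ccc2nc(N3CCC([N:7](CC(C)C)[C@:5](Oc4ccccc4)(OC(C)(C)C)[OH:10])CC3)c(-c3nc(C)no3)cc2c1.c1cc[n:8][c:9]([OH:2])c1`. In the substrate, N7 bears H7 and a formal positive charge, and O10 on C5 bears a formal negative charge. C5 also carries a phenoxy group and a tert-butoxy group, and N7 carries an isobutyl group. In the pyridone, N8 bears H8 and C9 carries O2 as a carbonyl oxygen. On the product side, O10 bears the former H8 and O2 bears the former H7. Across the drawing, O10-H8 and H7-O2 form, while N7-H7 and N8-H8 break.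

The change drawn is a proton relay through 2-pyridone that turns a zwitterionic tetrahedral adduct into the neutral one.

The forecaster reasoned that the charge-separated substrate would find poor support in the gas phase. It argued that removing that charge separation should release more energy than the change of the pyridone to its hydroxypyridine form would cost. The forecaster judged that the cyclic array of the two molecules could form for a small reorganisation cost. It also thought that the protons would have little distance to go. The forecaster concluded that the barrier should be an easy one.

For the shape of the saddle point, the forecaster reasoned that O10 would be the most basic site and that the N8-H8 bond would be fairly acidic. It expected H8 to move first and to carry the main motion. The forecaster reasoned that a downhill step should have a saddle point somewhat early for H8. It expected H8 near the middle but closer to N8, with N8-H8 stretched and O10-H8 the longer of the two.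

The source of both geometries and energies is a neural network potential, OrbMol v2. Gas-phase electronic energy is meant, measured from the minimum at the start of the path; at the reactant end the molecules lie together as one complex.

How high is the climb? The step costs a barrier of 7.4 kcal/mol, and the blind forecast of 4.0 kcal/mol for the barrier lay 3.4 kcal/mol too low. One arrangement and conformer of the partners was followed, and a lower one is not ruled out.

Proton H7 is the one to look at now. The reactant has N7-H7 at 1.04 Å at the start of the path, and the saddle point has an N7-H7 separation of 1.09 Å in the transition state. On the oxygen side of this proton, the product has H7-O2 measuring 1.01 Å in the path's last minimum, and the saddle point has an H7-O2 length of 1.51 Å at the saddle.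

The bond orders are Wiberg's, by GFN2-xTB. The optimised saddle point carries N7-H7 with a bond order of 0.71 at the transition state and H7-O2 with a bond order of 0.18. For the carbon-oxygen bonds, the computation shows C5-O10 with a bond order of 1.12 and O2-C9 with a bond order of 1.39.

Proton H8 comes next, with N8-H8 with a bond order of 0.31 and O10-H8 with a bond order of 0.55. On the nitrogen side, the reactant has an N8-H8 separation of 1.04 Å at the path's start, and the saddle point has N8-H8 at 1.41 Å in the transition state. The forecast of 1.18 Å for N8-H8 was 0.23 Å too short. On the oxygen side, the product has O10-H8 measuring 1.00 Å at the product end of the path, and the saddle point has O10-H8 measuring 1.12 Å in the transition state. The guess of 1.32 Å for O10-H8 ended up 0.20 Å too long. The potential was built to copy ωB97M-V with def2-TZVPD. To match DFT on similar steps, the energy of the saddle point was lowered by three tenths of a kcal/mol. Zero-point energy is left out of the electronic energies, and a hydrogen moves in this step.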